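`N#CC[C:6](CC#N)=[S+:7][O-:9].FC(F)(F)[C:8]#[CH:1]>>N#CC[C:6]1(CC#N)[S:7][O:9][CH:1]=[C:8]1C(F)(F)F`

`COC[C:6](COC)=[S+:7][O-:9].FC(F)(F)[C:8]#[CH:1]>>COC[C:6]1(COC)[S:7][O:9][CH:1]=[C:8]1C(F)(F)F`

Read from left to right, both reactions drawn here are of one class: each is a 1,3-dipolar cycloaddition of a sulfine (a thiocarbonyl oxide) to an alkyne.

What stays the same in the cyanomethyl member and the methoxymethyl member is the alkyne and the core of the sulfine. The alkyne is a terminal one: C1 carries a hydrogen, and C8 carries a trifluoromethyl group. In the sulfine, carbon C6 is double-bonded to sulfur S7, and S7 is bonded to oxygen O9; as drawn, S7 has the plus charge and O9 the minus charge. I read C6, S7 and O9 as one three-atom unit that adds across the two alkyne carbons. Two new bonds form: C6-C8 and O9-C1. No bond breaks as drawn. C6-S7 drops to a single bond, and C8-C1 drops to a double bond.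

The one change between the members is the pair of groups on C6. The cyanomethyl member has two cyanomethyl groups there, each a methylene carrying a cyano group; the methoxymethyl member has two methoxymethyl groups, each a methylene carrying a methoxy group. The varied group therefore sits directly on an atom that gains a bond, joined to it through the methylene.

Each product is a neutral five-membered ring of C6, S7, O9, C1 and C8, with the sulfur and oxygen still bonded to each other. The trifluoromethyl group stays on C8, and the hydrogen stays on C1.

The two barriers have one kind of zero: the separated molecules; no structure is optimised anew for either level: the geometries are those of B3LYP-D3(BJ)/def2-SVP; which barrier is the lower is said only for gaps over 1.0 kcal/mol; the barriers are told in electronic energy, in the gas phase.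

At M06-2X/def2-TZVP one finds a barrier of 19.9 kcal/mol for the cyanomethyl member and of 16.8 kcal/mol for the methoxymethyl member: the methoxymethyl member has the lower one, by 3.1 kcal/mol.

The cyanomethyl member comes to a barrier of 19.2 kcal/mol at ωB97M-V/def2-TZVP, the methoxymethyl member to one of 16.0 kcal/mol: the two lie 3.2 kcal/mol apart, and the methoxymethyl member has the lower barrier.

The barriers move by -0.7 kcal/mol for the cyanomethyl member and by -0.8 kcal/mol for the methoxymethyl member between M06-2X/def2-TZVP and ωB97M-V/def2-TZVP; the gap between the two, counted as the methoxymethyl member's barrier less the cyanomethyl member's, changes from -3.1 kcal/mol to -3.2 kcal/mol, by 0.1 kcal/mol.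

With 566 pairs of 461 reactions of this class counted, the sizes of the moves have these medians: 0.6 kcal/mol for a barrier, 0.2 kcal/mol for a gap; for eight of ten gaps the move is 0.5 kcal/mol or less; 259 of the pairs have a gap that is called at M06-2X/def2-TZVP: at ωB97M-V/def2-TZVP the order is kept in 251 of these, turned round in none and too close to call in 8; this pair is among those counted.

When a further pair of the class is taken up, the gap at M06-2X/def2-TZVP carries over to ωB97M-V/def2-TZVP as it is, within 0.5 kcal/mol in eight cases of ten; against a gap's 0.2 kcal/mol, a barrier's own median move is 0.6 kcal/mol: twice as much or more; these numbers leave aside how near either level comes to the truth.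

Worked on this pair: a move of 0.1 kcal/mol, within the 0.5 kcal/mol that eight of ten keep; the pair's order holds: the methoxymethyl member has the lower barrier at M06-2X/def2-TZVP and at ωB97M-V/def2-TZVP.

How often such an estimate holds was counted on some computed cases of the class; for further cases it may hold less often.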